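`FC(F)(F)/[C:2](=[CH:1]/[CH:8]=[CH:5]\[CH:3]=[CH2:6])[CH2:4]C(F)(F)F`

H4-C6 has to form and H4-C4 has to break, read off this drawing: `FC(F)(F)/[C:2](=[CH:1]/[CH:8]=[CH:5]\[CH:3]=[CH2:6])[CH2:4]C(F)(F)F>>FC(F)(F)[C:2](/[CH:1]=[CH:8]\[CH:5]=[CH:3]/[CH3:6])=[CH:4]\C(F)(F)F`. As drawn, from left to right, this step is a [1,7]-sigmatropic hydrogen shift.

The reactant is an open-chain triene, with no ring anywhere. Its three double bonds alternate with single bonds along the chain: C2-C1 is double, C1-C8 single, C8-C5 double, C5-C3 single, C3-C6 double. C6 is the methylene end of the chain, bonded to C3 and two hydrogens. At the other end, C2 bears a trifluoromethyl group and is joined by a single bond to the saturated carbon C4. C4 holds H4, a second hydrogen and its own trifluoromethyl group. Counting along the path gives C4, C2, C1, C8, C5, C3, C6: seven carbons, with H4 starting on one end and the methylene carbon waiting at the other. As drawn, C8-C5 is cis, with C1 and C3 on the same side, and C4 stands cis to C8 across C2-C1.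

H4-C4 breaks and H4-C6 forms. Along the chain, C4-C2 rises to a double bond, C2-C1 drops to a single bond, C1-C8 rises to a double bond, C8-C5 drops to a single bond, C5-C3 rises to a double bond, and C3-C6 drops to a single bond.

The product, `[CH3:6]\[CH:3]=[CH:5]/[CH:8]=[CH:1]\[C:2](=[CH:4]\C(F)(F)F)C(F)(F)F`, is again an open-chain triene. New in it are a methyl group at C6, which now bears the former H4 and the two hydrogens it already had, and a double bond C4-C2, with C4 now bearing one hydrogen and its trifluoromethyl group. The two trifluoromethyl groups are drawn cis across that bond, and the double bonds C1-C8 and C5-C3 are both drawn cis.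

Barriers from the reactant at its lowest located minimum, in electronic energy, in the gas phase, on geometries optimised at B3LYP-D3(BJ)/def2-SVP. This step's barrier is 26.3 kcal/mol at B3LYP-D3(BJ)/def2-SVP and 29.3 kcal/mol at B3LYP-D3(BJ)/def2-TZVP: it moves by +3.0 kcal/mol. Over 210 steps of the class, computed alike, that change has a median of +2.2 kcal/mol; its middle eight tenths run from +1.7 kcal/mol to +2.8 kcal/mol: this step lies over the upper end of that span. The barrier at B3LYP-D3(BJ)/def2-SVP with the class's median added came within 0.6 kcal/mol of the barrier at B3LYP-D3(BJ)/def2-TZVP in eight of ten or more of these steps: allow for as much on a next step of the class. This step's own sum, 28.5 kcal/mol, misses its barrier at B3LYP-D3(BJ)/def2-TZVP by 0.8 kcal/mol: more than the allowance; taken as it is, the barrier at B3LYP-D3(BJ)/def2-SVP misses that at B3LYP-D3(BJ)/def2-TZVP by 3.0 kcal/mol; this step is one of the 210 steps counted.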